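A furan ring is the one group other than hydrogen on the reacting atoms of `c1cc([C@H:7]2[CH:2]=[CH:5][CH2:1]2)co1>>c1cc(/[CH:7]=[CH:2]\[CH:5]=[CH2:1])co1`: it sits on C7, while C1, C2 and C5 carry hydrogen alone. The furan is joined to C7 through a carbon that has no bond to the furan oxygen; one ring carbon stands between that point of attachment and the oxygen. C7 also bears one hydrogen and is the stereocentre of the reactant, with its configuration given in the drawing. Its two neighbours in the reactant are C1, a methylene carbon with two hydrogens, and C2, a vinylic carbon with one hydrogen. C5 is the other vinylic carbon, also with one hydrogen, and it stands between C2 and C1. The reactant is a four-membered carbocycle with one double bond and one furan substituent. As drawn, from left to right, this step is an electrocyclic ring opening of a cyclobutene.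

The bond to look at is C7-C1, the single bond opposite the double bond C2-C5 in the ring of the reactant. C7-C1 breaks, and it is the one bond that does so; no bond forms between atoms that are unbound in the reactant. C7-C2 rises to a double bond and C5-C1 rises to a double bond, while C2-C5 drops to a single bond. Each of these three links stays in place between reactant and product, with its order changed. The four labelled carbons thus become an open chain, running C7, C2, C5, C1. In the product, C7 keeps its hydrogen and the furan ring and is a vinylic carbon, so the stereocentre is gone. C1 is a terminal methylene group that still has its two hydrogens. C2 and C5 each still carry one hydrogen and are joined by the single bond between the two double bonds. The product is a diene whose double bonds are C7-C2 and C5-C1, with the furan ring bonded directly to its C7 end. About C7-C2, the product is drawn with the furan ring and C5 on the same side. The bonds of the furan ring stay as drawn on both sides of the reaction, no atom is lost, and neither structure bears a formal charge: the product is an isomer of the reactant.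

Energies are electronic, at B3LYP-D3(BJ)/def2-SVP in the gas phase, counted from the minimum at the reactant end of the path; how far a bond has come means the share made of its change in Wiberg bond order between the path's two ends. This step's barrier is 35.5 kcal/mol and its reaction energy -11.3 kcal/mol. At the saddle point C7-C1 measures 2.20 Å (bond order 0.56). The breaking bond has come 46% of its way at the saddle point; the 210 steps of its class computed alike show a median of 45%, eight of ten between 41% and 49%: this step lies inside that span. Up to a reaction energy of -9.5 kcal/mol, their median, these steps make up the more downhill half, with saddle points at a median of 46%; the other half at 43%: 3 points apart, the more downhill half the further along, but step by step no tie bears it out (a correlation of +0.08 between reaction energy and progress): in this class the two halves do not part clearly; this step is of the more downhill half. Three classes, computed alike and ordered by their median reaction energies, each with that median and, behind it, the median of how far the bonds have come at its saddle points: 273 steps of the kind a 1,3-dipolar cycloaddition of a nitrile imine to an alkene: -56.0 kcal/mol, 23%; 120 steps of the kind a propargyl Claisen-type [3,3]-sigmatropic rearrangement to an allene: -24.9 kcal/mol, 38%; this step's own class, 210 steps: -9.5 kcal/mol, 45%. A next step of this step's class has 4 points to allow for around the class's median: eight of ten or more of its steps keep within that.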